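What can be trusted before any energy is known? Only the drawing: `F/[CH:9]=[CH:4]/[CH:1]=[CH2:3].N#C[C:8]#[CH:5]>>N#C[C:8]1=[CH:5][CH2:3][CH:1]=[CH:4][C@H:9]1F`. Fluorine sits on C9, at one end of the chain of C9, C4, C1 and C3, and the other end, C3, is a bare methylene end. In the second partner, the cyano group sits on C8, and C5 carries only hydrogen. C3-C5 and C9-C8 are the new bonds, and the product holds a ring of six atoms. C1-C4 rises to a double bond, while C3-C1 and C4-C9 drop to single bonds. C5-C8 is drawn as a triple bond on the left and as a double bond on the right.

The step drawn here, read from left to right, is a Diels-Alder reaction with an alkyne as the dienophile.

What might one guess from that alone? The forecaster reasoned that an alkyne should be a little less reactive than the matching alkene because its linear geometry must bend. It reasoned that the cyano group on C8 would compensate for that cost. The forecaster argued that one alkene pi bond and one alkyne pi bond would be traded for two sigma bonds. It expected a strong release of energy from that trade, helped by conjugation of the new ring double bond with the cyano group.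

A barrier needs stated terms: the level is ωB97M-V/def2-TZVP//B3LYP-D3(BJ)/def2-SVP in the gas phase, the energies are given in electronic energy and a barrier is counted from the separated molecules, unless something else is named. How high is the saddle point on those terms? The calculation finds a 19.7 kcal/mol barrier in electronic energy above the separated molecules at ωB97M-V/def2-TZVP//B3LYP-D3(BJ)/def2-SVP in the gas phase. The blind forecast of 23.0 kcal/mol for the barrier in electronic energy above the separated molecules at ωB97M-V/def2-TZVP//B3LYP-D3(BJ)/def2-SVP in the gas phase lies 3.3 kcal/mol over the calculated value.

Does the answer depend on where the count starts? The two partners also form a complex, and that minimum offers a second starting point. The same saddle point carries a 19.0 kcal/mol barrier in electronic energy above the complex of the two partners at ωB97M-V/def2-TZVP//B3LYP-D3(BJ)/def2-SVP in the gas phase. How far apart do the two starting points lie for the method that produced the structures? The barrier in electronic energy at B3LYP-D3(BJ)/def2-SVP in the gas phase counted from the complex of the two partners and that counted from the separated molecules lie 0.1 kcal/mol apart, which counts as about the same. The depth of the complex is no sharp number here: in a double-zeta basis close partners borrow each other's basis functions, and that lowers both the complex and the transition state by a few kcal/mol against the separated molecules.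

The next thing to test is the method itself, with every structure left untouched. Keeping the structures of the saddle point and of the minima on both sides as B3LYP-D3(BJ)/def2-SVP gave them, the barrier in electronic energy above the separated molecules in the gas phase is 12.9 kcal/mol at B3LYP-D3(BJ)/def2-SVP, 11.5 kcal/mol at B3LYP-D3(BJ)/6-31G(d), 13.3 kcal/mol at PBE0-D3(BJ)/def2-TZVP and 19.7 kcal/mol at ωB97M-V/def2-TZVP. Two of those values deserve a direct check against the method that supplied the geometry. In electronic energy in the gas phase, the change from B3LYP-D3(BJ)/def2-SVP to B3LYP-D3(BJ)/6-31G(d)//B3LYP-D3(BJ)/def2-SVP lowers the barrier, counted from the separated molecules, by 1.4 kcal/mol. In electronic energy in the gas phase, the change from B3LYP-D3(BJ)/def2-SVP to PBE0-D3(BJ)/def2-TZVP//B3LYP-D3(BJ)/def2-SVP moves the barrier, counted from the separated molecules, by 0.4 kcal/mol: the two values count as about the same.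

What happens once a continuum surrounds the molecules? At B3LYP-D3(BJ)/def2-SVP, in electronic energy, a conductor-like polarizable continuum model of toluene in place of the gas phase moves the barrier, counted from the separated molecules, by 0.6 kcal/mol: the two values count as about the same. At B3LYP-D3(BJ)/def2-SVP, in electronic energy, a conductor-like polarizable continuum model of acetonitrile in place of the gas phase lowers the barrier, counted from the separated molecules, by 1.4 kcal/mol. At B3LYP-D3(BJ)/def2-SVP, in electronic energy, the SMD (solvation model based on density) continuum model of acetonitrile in place of the gas phase lowers the barrier, counted from the separated molecules, by 2.4 kcal/mol.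

That leaves the question of where the step leads. The step has a -67.1 kcal/mol reaction energy in electronic energy between the separate, relaxed molecules of the two sides at ωB97M-V/def2-TZVP//B3LYP-D3(BJ)/def2-SVP in the gas phase. The blind forecast of -45.0 kcal/mol for the reaction energy in electronic energy between the separate, relaxed molecules of the two sides at ωB97M-V/def2-TZVP//B3LYP-D3(BJ)/def2-SVP in the gas phase lies 22.1 kcal/mol over the calculated value. The path spans a -67.9 kcal/mol reaction energy in electronic energy between the minima at the two ends of the path at ωB97M-V/def2-TZVP//B3LYP-D3(BJ)/def2-SVP in the gas phase. The calculation also holds a -65.9 kcal/mol reaction energy in electronic energy between the minima at the two ends of the path at B3LYP-D3(BJ)/def2-SVP in the gas phase.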